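Start at the methyl end of `[c:3]1(C(=[O:5])O)[c:7]([cH:2]c(-c2ccccc2)s1)-[c:4]1[cH:6]nn[n:8]1[C@@H:11]1CC[C@H](CC1)C`, molecule A: the methyl group sits on a cyclohexane ring, C11 of that ring carries N8 of a triazole, and C4 of the triazole bonds to C7 of a thiophene. On the thiophene, the sulfur touches C3, and a phenyl group sits on the carbon beside C2. Behind both geometries and energies stands OrbMol v2, which is a neural network potential. Now walk `S(C(C)(C)C)(=O)(=O)Nc1c[c:19]([c:15]([cH:16]c1)-[c:13]1[n:18](c2c([c:12]1[C:17](N)=O)cc(c(OC(F)F)c2)F)C1CCCCC1)Cl`, molecule B, from its tert-butyl end: that group sits on a sulfonyl, the sulfonyl sits on a nitrogen, and the nitrogen sits on a benzene ring whose C15 bonds to C13 of an indole. The benzene half of the indole holds a fluorine and a difluoromethoxy group. The step, each time, is a biaryl-type turn through the plane. What the drawings share: each axis is a single bond from a five-membered ring to another aromatic ring. What differs there: the partner in molecule A is a thiophene, also five-membered, and the partner in molecule B is a benzene ring, six-membered. Of the four atoms beside the axis of molecule A, C3 bears an acyl carbon, C2 bears a hydrogen, N8 bears a branched alkyl carbon and C6 bears a hydrogen. Around C13-C15 of molecule B, C12 bears an acyl carbon, N18 bears a branched alkyl carbon, C19 bears a chlorine and C16 bears a hydrogen. These molecules differ in more than the groups beside the axis. Take molecule A first, watching the triazole swing past the thiophene. Going through the plane brings N8 of molecule A past C2 and C6 past C3. The angle between the two ring planes of molecule A goes from about 60° in the form it leaves to 1° in the transition structure and to about 60° in the form it reaches. Where N8 of molecule A passes C2, H11···H2 closes to 1.79 Å at the transition state. At the saddle point, where C6 of molecule A meets C3, H6···O5 is down to 2.08 Å. C4-C7 of molecule A stays at 1.47 Å throughout. C11-N8 of molecule A turns as well on the way. Now the energies. Numbers mean gas-phase electronic energy, counted from the starting minimum. The path crosses an 8.7 kcal/mol barrier for molecule A. One starting conformer of each molecule was followed. The step of molecule A ends 1.5 kcal/mol above its start. That leaves a return barrier of molecule A of 7.2 kcal/mol. The potential mimics ωB97M-V/def2-TZVPD. On to molecule B, where the indole and the chlorinated benzene ring take the same turn. In the flat form of molecule B C12 lines up with C16, and N18 with C19. In the form it leaves the twist about C13-C15 of molecule B is about 75°, at the saddle point 21°, in the form it reaches about 80°. On the edge where C12 of molecule B faces C16, the closest contact at the saddle point is C17···H16 at 2.19 Å. Then comes a barrier of 29.9 kcal/mol for molecule B. A single transition state was found per molecule, and others may exist. The end of molecule B lies at 0.6 kcal/mol against the start, which counts as level. Molecule A passes over a barrier 21.2 kcal/mol lower than that of molecule B.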